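Take the drawing first: `CC(C)[C@H:1]([O:4][CH:2]=[CH2:9])[CH:3]=[CH2:5]>>CC(C)/[CH:1]=[CH:3]/[CH2:5][CH2:9][CH:2]=[O:4]`. The step drawn here, read from left to right, is a Claisen-type [3,3]-sigmatropic rearrangement of an allyl vinyl or allyl aryl ether, sulfide or amine. What sits on the reacting atoms? C1 is a stereocentre in the reactant, an ether, and it bears an isopropyl group, one hydrogen, the oxygen O4 and a vinyl group made of C3 and C5. O4 carries a second vinyl group, made of C2 and C9, and you can read C5 and C9 as the two methylene ends. Which bonds change? C9-C5 forms and O4-C1 breaks. C2-O4 rises to a double bond and C9-C2 drops to a single bond. C1-C3 rises to a double bond, drawn trans, and C3-C5 drops to a single bond. What is the product? It is an open-chain aldehyde, with its carbonyl carbon at C2 and the isopropyl group on the alkene carbon C1.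

The zero of every barrier is the reactant at its lowest located minimum; the level is B3LYP-D3(BJ)/def2-SVP throughout, and the kind of energy is electronic; a solvent model enters by single points alone, on the geometries optimised in the gas phase. This step's barrier stands at 25.7 kcal/mol in the gas phase and at 24.7 kcal/mol in a conductor-like polarizable continuum model of acetonitrile, and the shift is -1.0 kcal/mol. In the class as counted, 2,229 steps, the shift of the barrier has -1.2 kcal/mol as its median and -2.1 kcal/mol to -0.2 kcal/mol as the span of eight in ten; this step, itself counted, lies within that span. With a further step of the class in view, take 1.2 kcal/mol off the value in the gas phase, and the result estimates that step's barrier in the conductor-like model of acetonitrile; the margin that goes with the estimate is 1.0 kcal/mol, the span's greatest distance from the median; the margin takes up the spread of the shift: how near a continuum model comes to a real solvent is another matter; at 1.0 kcal/mol the margin is over half of the median's 1.2 kcal/mol: the rule says which way the barrier shifts rather than how far. This step's barrier by the rule is 25.7 kcal/mol less 1.2 kcal/mol, which is 24.5 kcal/mol; in the conductor-like model of acetonitrile the calculation finds 24.7 kcal/mol; the two lie 0.2 kcal/mol apart, inside the margin; without the 1.2 kcal/mol of the rule the gap is 1.0 kcal/mol.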